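Let me read the drawing. The fluoro reaction is `O=[C:1]=[CH:4]F.CC[CH:5]=[O:8]>>CC[C@@H:5]1[C@@H:4](F)[C:1](=O)[O:8]1`. The ketene `O=[C:1]=[CH:4]F` has three heavy centres that matter to me. C1 is the central carbon, double-bonded to the outer oxygen and to C4. C4 carries one hydrogen and one fluorine. The partner `CC[CH:5]=[O:8]` is an aldehyde: C5 carries a hydrogen and an ethyl group, and O8 is its oxygen.

Now the bonds. C4-C5 forms. C1-O8 forms. C4-C1 drops to a single bond, and C5-O8 drops to a single bond. The product as drawn holds a four-membered ring.

The one change is the halogen. In the bromo member the ketene is `O=C=CBr`, with bromine where fluorine stood. The aldehyde stays the same. The varied group therefore sits directly on an atom that gains a bond.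

Before I look at any energy, I recall how the blind forecaster reasoned. The forecaster reasoned that negative charge would build on C4 as O8 attacked C1. It reasoned that large, polarizable bromine would spread that charge out. The forecaster thought that the compact lone pairs of fluorine would repel it. It also argued that fluorine would make C1 a weaker electrophile. The forecaster expected the bromo member to have the lower barrier. It guessed a size for the gap as well.

What follows is electronic energy at ωB97M-V/def2-TZVP on geometries from B3LYP-D3(BJ)/def2-SVP in the gas phase wherever nothing else is named, with each barrier counted from the separated molecules. On the ranking of the two members: the blind forecast that the bromo member would have the lower barrier does not hold: the barrier in electronic energy above the separated molecules at ωB97M-V/def2-TZVP//B3LYP-D3(BJ)/def2-SVP in the gas phase for the fluoro member, 11.8 kcal/mol, is lower than that for the bromo member, 18.3 kcal/mol. The blind forecast of 1.5 kcal/mol for the gap by which the bromo member would lie below the other, both barriers taken in electronic energy above the separated molecules at ωB97M-V/def2-TZVP//B3LYP-D3(BJ)/def2-SVP in the gas phase, came out 8.0 kcal/mol too large. Going from the fluoro member to the bromo member, the barrier in electronic energy above the separated molecules at ωB97M-V/def2-TZVP//B3LYP-D3(BJ)/def2-SVP in the gas phase of the bromo member lies 6.5 kcal/mol above that of the fluoro member.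

I have my barriers, and I turn to the two transition states. By bond order is meant the Wiberg bond order in the IAO basis, by charge the IAO charge, at B3LYP-D3(BJ)/def2-SVP. Which new bond do I ask about now? I take C4-C5, the bond that ends on the carbon holding the halogen. I look at the aldehyde atoms with it. The two members are about the same in the share of its change in bond order that C4-C5 has made, the charge on C5 and the charge on O8, all at the transition state.

That leaves the other new bond. How far has C1-O8 come in each member? The share of its change in bond order that C1-O8 has made at the transition state of the bromo member, 47%, is larger than that at the transition state of the fluoro member, 37%.

Next I look at the two ketene carbons, one at a time. C4 holds the halogen. The charge on C4 at the transition state of the fluoro member, -0.05 e, is more positive than that at the transition state of the bromo member, -0.40 e. C1 is the carbon that meets O8. The charge on C1 at the transition state of the bromo member, 0.45 e, is more positive than that at the transition state of the fluoro member, 0.41 e.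

Where on the path do these two saddle points sit? The transition state is early in both members.

And where does the step end? The reaction energy in electronic energy between the separate, relaxed molecules of the two sides at ωB97M-V/def2-TZVP//B3LYP-D3(BJ)/def2-SVP in the gas phase for the bromo member, -36.5 kcal/mol, is higher than that for the fluoro member, -44.8 kcal/mol.

One last look, at the barriers from the method that made the geometries. The barrier in electronic energy above the separated molecules at B3LYP-D3(BJ)/def2-SVP in the gas phase for the bromo member, 14.5 kcal/mol, is higher than that for the fluoro member, 8.3 kcal/mol.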